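A student asks: when this azide meets this alkene, which nitrogen ends up on which carbon, and how high is the barrier each way?

Let us begin with the two molecules as drawn, `C=C[N:5]=[N+:4]=[N-:7]` and `CN(C)C(=O)[CH:2]=[C:9](C)C`. In the azide, N5 carries the vinyl group, N4 stands in the middle of the nitrogen chain, and N7 is the bare terminal nitrogen with no substituent. In the alkene, C2 and C9 are joined by the double bond. C2 carries the dimethylcarbamoyl group and one hydrogen, while C9 carries two methyl groups and no hydrogen.

Each end of the azide has to find one alkene carbon, and there are two ways to pair them. In the dimethylcarbamoyl-bearing carbon at terminal nitrogen path, drawn as `C=C[N:5]=[N+:4]=[N-:7].CN(C)C(=O)[CH:2]=[C:9](C)C>>C=C[N:5]1[N:4]=[N:7][C@@H:2](C(=O)N(C)C)[C:9]1(C)C`, N5-C9 forms and N7-C2 forms. In the dimethylcarbamoyl-bearing carbon at substituted nitrogen path, drawn as `C=C[N:5]=[N+:4]=[N-:7].CN(C)C(=O)[CH:2]=[C:9](C)C>>C=C[N:5]1[N:4]=[N:7][C:9](C)(C)[C@H:2]1C(=O)N(C)C`, N5-C2 forms and N7-C9 forms. Either way C9-C2 drops to a single bond, N5-N4 drops to a single bond, and the product holds a ring of five atoms.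

Here is what a forecaster expected from these structures alone. The forecaster reasoned that the amide group would draw density out of the alkene and leave C9 as the electrophilic carbon. The forecaster mistook N7 for the nucleophilic end, which in an azide is the substituted nitrogen, here N5. It reasoned that N7 should therefore meet C9 and N5 should meet C2. The forecaster thought that bringing the vinyl-bearing N5 up to the two methyl groups on C9 would hamper the other pairing. The forecaster expected that the dimethylcarbamoyl-bearing carbon at substituted nitrogen path would have the lower barrier, and it expected a clear gap between the two.

From here on, the level is ωB97M-V/def2-TZVP//B3LYP-D3(BJ)/def2-SVP in the gas phase, the energies are given in electronic energy and a barrier is counted from the separated molecules, unless something else is named. Concerning the direction of the pairing, the blind forecast that the dimethylcarbamoyl-bearing carbon at substituted nitrogen path would have the lower barrier does not hold: the barrier in electronic energy above the separated molecules at ωB97M-V/def2-TZVP//B3LYP-D3(BJ)/def2-SVP in the gas phase on the dimethylcarbamoyl-bearing carbon at substituted nitrogen path, 21.5 kcal/mol, is higher than that on the dimethylcarbamoyl-bearing carbon at terminal nitrogen path, 19.0 kcal/mol. The blind forecast of 3.0 kcal/mol for the gap by which the dimethylcarbamoyl-bearing carbon at substituted nitrogen path would lie below the other, both barriers taken in electronic energy above the separated molecules at ωB97M-V/def2-TZVP//B3LYP-D3(BJ)/def2-SVP in the gas phase, came out 5.5 kcal/mol too large.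

Now let us walk along each path to its saddle point. At each transition state the reacting atoms form a ring of five atoms, and the carbonyl group on C2 is s-cis in both. Take the two contacts of the dimethylcarbamoyl-bearing carbon at terminal nitrogen path: N5-C9 at the transition state of the dimethylcarbamoyl-bearing carbon at terminal nitrogen path, 2.14 Å, and N7-C2, 2.17 Å, are about the same. The next question is how far each bond has come, and for that, by bond order is meant the Wiberg bond order in the IAO basis, at B3LYP-D3(BJ)/def2-SVP. N5-C9 has made 34% of its change in bond order at the transition state of the dimethylcarbamoyl-bearing carbon at terminal nitrogen path, and N7-C2 has made 36% of its change in bond order.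

Turn now to the other pairing and ask the same two questions. Here N5-C2 at the transition state of the dimethylcarbamoyl-bearing carbon at substituted nitrogen path, 2.18 Å, is longer than N7-C9, 2.03 Å. In terms of bond order, N5-C2 has made 33% of its change in bond order at the transition state of the dimethylcarbamoyl-bearing carbon at substituted nitrogen path, and N7-C9 has made 43% of its change in bond order. Placing both saddle points along their paths, the transition state is early in both paths.

Now set the two paths side by side. The barrier in electronic energy above the separated molecules at ωB97M-V/def2-TZVP//B3LYP-D3(BJ)/def2-SVP in the gas phase of the dimethylcarbamoyl-bearing carbon at substituted nitrogen path lies 2.5 kcal/mol above that of the dimethylcarbamoyl-bearing carbon at terminal nitrogen path. The dimethylcarbamoyl-bearing carbon at terminal nitrogen path is favoured over the dimethylcarbamoyl-bearing carbon at substituted nitrogen path, of the paths computed.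

What about the two rings once they are closed, `C=C[N:5]1[N:4]=[N:7][C@@H:2](C(=O)N(C)C)[C:9]1(C)C` and `C=C[N:5]1[N:4]=[N:7][C:9](C)(C)[C@H:2]1C(=O)N(C)C`? In one ring N5 is bonded to C9 with its two methyl groups and N7 to C2; in the other N5 is bonded to C2 and N7 to C9. The reaction energy in electronic energy between the separate, relaxed molecules of the two sides at ωB97M-V/def2-TZVP//B3LYP-D3(BJ)/def2-SVP in the gas phase on the dimethylcarbamoyl-bearing carbon at substituted nitrogen path, -33.9 kcal/mol, is lower than that on the dimethylcarbamoyl-bearing carbon at terminal nitrogen path, -28.7 kcal/mol.

You may also ask what the level used for the geometries says about the two barriers. The barrier in electronic energy above the separated molecules at B3LYP-D3(BJ)/def2-SVP in the gas phase on the dimethylcarbamoyl-bearing carbon at terminal nitrogen path, 12.3 kcal/mol, is lower than that on the dimethylcarbamoyl-bearing carbon at substituted nitrogen path, 14.8 kcal/mol.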